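Take a look at the reaction on the board: `C[N+:9](C)([CH2:1][CH3:6])[CH-:7][c:8]1ccccc1Cl>>[CH2:6]=[CH2:1].C[N:9](C)[CH2:7][c:8]1ccccc1Cl`. What sits at the reacting atoms? N9 carries the formal positive charge and bears two methyl groups, C7 and an ethyl group, with C1 as the methylene carbon on nitrogen and C6 as the methyl end, which holds H6. C7 carries the formal negative charge, one hydrogen and the aromatic ring through C8, and a chlorine stands on the ring carbon next to C8. The step drawn here, read from left to right, is an alpha',beta elimination of a free ammonium ylide over five centres, the ylide carbon taking the beta hydrogen, giving an alkene and a tertiary amine. Which bonds change? The H6-C6 bond breaks and the new H6-C7 bond forms, which moves H6 from C6 to C7. C1-N9 breaks as well, and C6-C1 rises to a double bond. What is new at the end? You have ethene from C6 and C1, and C7 is now a neutral methylene carbon that bears the former H6, attached to N9 as the uncharged nitrogen of an amine. Electronic energies in the gas phase, barriers from the reactant at its lowest located minimum; both levels on geometries from B3LYP-D3(BJ)/def2-SVP. 9.9 kcal/mol at B3LYP-D3(BJ)/def2-SVP, 19.8 kcal/mol at ωB97M-V/def2-TZVP: this step's barrier moves by +9.9 kcal/mol between the two. Computed alike, 35 steps of its class show a median move of +9.1 kcal/mol; between +6.4 kcal/mol and +10.0 kcal/mol fall eight of ten moves: this step lies inside that span. The class's median added to the barrier at B3LYP-D3(BJ)/def2-SVP estimates the barrier at ωB97M-V/def2-TZVP for a next step computed alike, 2.7 kcal/mol being the allowance: in the class itself that held for eight of ten or more of the steps. With nothing added this step's barrier at B3LYP-D3(BJ)/def2-SVP lies 9.9 kcal/mol from the one at ωB97M-V/def2-TZVP; the class's median brings it to 19.0 kcal/mol, which is 0.8 kcal/mol off: within the allowance. This step belongs to the 35 steps counted.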